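`O=[c:5]1[o:4][c:2](-c2cccc(C3CCC3)c2)[n:1][s:9]1`

Start with what hangs on the ring. C2 carries an aryl group, a benzene ring with a cyclobutyl group meta to the point of attachment, and C5 carries an exocyclic carbonyl oxygen. O4, N1 and S9 carry no substituent. The reaction as drawn is `O=[c:5]1[o:4][c:2](-c2cccc(C3CCC3)c2)[n:1][s:9]1>>O=[C:5]=[O:4].c1cc(C2CCC2)cc([C:2]#[N+:1][S-:9])c1`. As drawn, from left to right, this step is a loss of carbon dioxide from a 1,3,4-oxathiazol-2-one to a nitrile sulfide.

The heterocycle in the starting material is a five-membered ring whose atoms run C5, O4, C2, N1, S9 and back to C5. C5 sits between O4 and S9, with the carbonyl oxygen as its third partner. C2 sits between O4 and N1, and N1 is joined to S9. Two ring bonds break in this step: C2-O4 and S9-C5. This cuts out the atoms C5 and O4 along with the carbonyl oxygen as one fragment. That fragment is the carbon dioxide, in which C5-O4 rises to a double bond and C5 bears its two oxygens and nothing else. The other fragment keeps the chain of C2, N1 and S9. Its new feature is C2-N1, drawn as a triple bond, with a formal positive charge on N1 and a formal negative charge on S9, which now ends the chain with one bond to N1. All of the bonds that change lie within the heterocycle, and the aryl ring with its cyclobutyl group stands on C2 on both sides of the reaction.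

Gas phase, electronic energies, barriers from the reactant at its lowest located minimum; the geometries come from B3LYP-D3(BJ)/def2-SVP. Between B3LYP-D3(BJ)/def2-SVP and B3LYP-D3(BJ)/def2-TZVP this step's barrier moves by -0.7 kcal/mol: from 33.4 kcal/mol to 32.7 kcal/mol. In its class, 170 steps computed alike, the same change comes to -0.6 kcal/mol in the median and to between -1.0 kcal/mol and -0.3 kcal/mol in eight of ten: this step lies inside that span. The barrier at B3LYP-D3(BJ)/def2-SVP with the class's median added came within 0.4 kcal/mol of the barrier at B3LYP-D3(BJ)/def2-TZVP in eight of ten or more of these steps: allow for as much on a next step of the class. This step's own sum, 32.8 kcal/mol, misses its barrier at B3LYP-D3(BJ)/def2-TZVP by 0.1 kcal/mol: within the allowance; taken as it is, the barrier at B3LYP-D3(BJ)/def2-SVP misses that at B3LYP-D3(BJ)/def2-TZVP by 0.7 kcal/mol; this step is one of the 170 steps counted. B3LYP-D3(BJ)/def2-TZVP puts this step's barrier too low: on the same geometries ωB97M-V/def2-TZVP gives 40.8 kcal/mol.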